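`[CH2:3]=[S+:4][O-:7].C[C:9](C)=[CH:1]c1ncco1`

The bonds of this step change in a ring of five reacting atoms at the saddle point, with C3, S4 and O7 from one molecule and C1 and C9 from the other, and the transition state has the exo shape; the reaction as drawn is `[CH2:3]=[S+:4][O-:7].C[C:9](C)=[CH:1]c1ncco1>>C[C:9]1(C)[O:7][S:4][CH2:3][C@@H:1]1c1ncco1`. The step drawn here, read from left to right, is a 1,3-dipolar cycloaddition of a sulfine (a thiocarbonyl oxide) to an alkene.

On the left, C3 is a methylene end joined by a double bond to S4, which carries the formal positive charge, and S4 in turn carries O7 with the formal negative charge. The other molecule has a carbon-carbon double bond between C9, which bears two methyl groups, and C1, which bears one hydrogen and the oxazole ring. Two bonds form, C3-C1 and O7-C9. C3-S4 drops to a single bond, and C1-C9 drops to a single bond. On the right, C1 is a stereocentre as drawn, and S4 is bonded to both C3 and O7.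

The geometry was found at B3LYP-D3(BJ)/def2-SVP: the saddle point and the minima on both sides were optimised there, and each other level discussed below is a single point on those geometries. The open questions concern this one saddle point alone. What does each change of level do to the barrier, and in which direction? How high does the barrier then stand at each level? And what becomes of the reaction energy? Energies are given in electronic energy at B3LYP-D3(BJ)/def2-SVP in the gas phase, unless something else is named, and a barrier is counted from the separated molecules.

Three single points stand beside the geometry's own level, and the shifts come before the barriers. For the first, in electronic energy in the gas phase, the change from B3LYP-D3(BJ)/def2-SVP to M06-2X/6-31G(d)//B3LYP-D3(BJ)/def2-SVP raises the barrier, counted from the separated molecules, by 2.6 kcal/mol. The second keeps the method of the first and takes another basis set: in electronic energy in the gas phase, the change from B3LYP-D3(BJ)/def2-SVP to M06-2X/def2-TZVP//B3LYP-D3(BJ)/def2-SVP raises the barrier, counted from the separated molecules, by 9.9 kcal/mol. The third brings in another method and another basis set: in electronic energy in the gas phase, the change from B3LYP-D3(BJ)/def2-SVP to ωB97X-D/6-311+G(d,p)//B3LYP-D3(BJ)/def2-SVP raises the barrier, counted from the separated molecules, by 6.7 kcal/mol.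

With the shifts stated, the barriers themselves can stand in the same order of levels: with the saddle point and the minima on both sides kept as optimised at B3LYP-D3(BJ)/def2-SVP, the barrier in electronic energy above the separated molecules in the gas phase comes to 8.6 kcal/mol at B3LYP-D3(BJ)/def2-SVP, 11.2 kcal/mol at M06-2X/6-31G(d), 18.5 kcal/mol at M06-2X/def2-TZVP and 15.3 kcal/mol at ωB97X-D/6-311+G(d,p).

The reaction energies belong to the two ends of the step, the separate molecules on the left and the product on the right, and they keep the order of levels used for the barriers. The calculation starts from a reaction energy of -42.8 kcal/mol in electronic energy between the separate, relaxed molecules of the two sides at B3LYP-D3(BJ)/def2-SVP in the gas phase. The first single point gives a reaction energy of -52.7 kcal/mol in electronic energy between the separate, relaxed molecules of the two sides at M06-2X/6-31G(d)//B3LYP-D3(BJ)/def2-SVP in the gas phase. For the second, the computed value is a reaction energy of -36.7 kcal/mol in electronic energy between the separate, relaxed molecules of the two sides at M06-2X/def2-TZVP//B3LYP-D3(BJ)/def2-SVP in the gas phase. The third single point yields a reaction energy of -43.7 kcal/mol in electronic energy between the separate, relaxed molecules of the two sides at ωB97X-D/6-311+G(d,p)//B3LYP-D3(BJ)/def2-SVP in the gas phase.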